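Methanol, with its hydroxyl group on a methyl carbon, meets an aldehyde whose carbonyl carbon carries a methylene group leading to a benzene ring: `[CH3:1][OH:4].COc1ccccc1C[CH:3]=[O:9]>>[CH2:1]=[O:4].COc1ccccc1C[CH2:3][OH:9]`. As drawn, from left to right, this step is an uncatalysed transfer of two hydrogens from an alcohol to a carbonyl group. In the alcohol, C1 bears three hydrogens and the oxygen O4; H1 is one of those hydrogens, and H4 is the hydroxyl hydrogen on O4. In the aldehyde, C3 bears one hydrogen, the methylene group and a double bond to O9. That methylene group stands on a ring carbon, and the neighbouring ring carbon carries a methoxy group. Two bonds break, H1-C1 and O4-H4. Two bonds form, H1-C3 at the carbonyl carbon and H4-O9 at the carbonyl oxygen. C1-O4 rises to a double bond, and C3-O9 drops to a single bond. New on the product side are formaldehyde, with C1 bearing two hydrogens, and a primary alcohol, with C3 now bearing two hydrogens and a hydroxyl group on O9. In this class two molecules meet at the saddle point; level, geometries and harmonic frequencies: B3LYP-D3(BJ)/def2-SVP, gas phase; both barriers count from the separated molecules. No vibration is ever at rest; what all of them keep at absolute zero is the zero-point energy, and its change enters the barrier. For this step the calculation gives 20.8 kcal/mol in electronic energy and 18.8 kcal/mol with zero-point energy: its correction is -2.0 kcal/mol. Four in five of 131 counted steps of the class show a correction from -2.9 kcal/mol to -2.0 kcal/mol, median -2.4 kcal/mol; this step's correction lies at the upper end of that range. On a further step of the class take 2.4 kcal/mol off the electronic barrier and keep a margin of 0.5 kcal/mol: that held in at least four of five counted steps. Applied here the rule yields 18.4 kcal/mol, the calculation 18.8 kcal/mol; that leaves 0.4 kcal/mol, which is inside the margin. On the same geometries the more reliable ωB97M-V/def2-TZVP gives this step an electronic barrier of 30.0 kcal/mol.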